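Which bonds have to be made and broken in `Clc1cccc([C:7](=[O:2])[SiH3:3])c1>>Clc1cccc([C:7][O:2][SiH3:3])c1`? Si3-O2 forms. Si3-C7 breaks.

As drawn, from left to right, this step is a 1,2-shift of silicon from carbon to oxygen in an acylsilane.

What is the molecule on the left? It is an acylsilane whose carbonyl carbon C7 has three neighbours: O2 through a double bond, Si3 through a single bond, and a carbon of a benzene ring. That ring bears a chlorine meta to C7.

What surrounds the other two reacting atoms on that side? O2 is a terminal atom, with C7 as its one neighbour. Si3 carries three hydrogens, and C7 is its one neighbour among the heavier atoms.

What stands on the right? It is a carbene, neutral as drawn, and the group on its carbon is a silyloxy group. C7 has two neighbours, O2 and the ring carbon, and carries no hydrogen.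

How is oxygen bound on that side? O2 now bridges C7 and Si3, with a single bond to each. C7-O2 drops to a single bond. Si3 has O2 as its one neighbour among the heavier atoms, beside its three hydrogens.

Each reaction energy is taken between the reactant and the product, each at its lowest located minimum; all energies are electronic energies in the gas phase; the geometries come from B3LYP-D3(BJ)/def2-SVP and stay the same at both levels.

This step's reaction energy reads 33.0 kcal/mol at B3LYP-D3(BJ)/def2-SVP and 26.3 kcal/mol at ωB97M-V/def2-TZVP, a shift of -6.7 kcal/mol.

Within the class, over 105 counted steps, the shift has a median of -6.6 kcal/mol, eight of ten from -6.9 kcal/mol to -6.3 kcal/mol; among those counted, this step lies inside that span.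

As to a further step of the class, take 6.6 kcal/mol off its reaction energy at B3LYP-D3(BJ)/def2-SVP to estimate the one at ωB97M-V/def2-TZVP, usually to within 0.3 kcal/mol, as far as that span reaches from the median; such a margin covers the move from one level to the other and says nothing of the error left at the second.

Worked on this step, 33.0 kcal/mol less 6.6 kcal/mol makes 26.4 kcal/mol; at ωB97M-V/def2-TZVP the calculation gives 26.3 kcal/mol, 0.1 kcal/mol away, inside the margin.

How often such an estimate holds was counted on some computed cases of the class; for further cases it may hold less often.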